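Which bonds, by their atom labels, have to be made and broken in `Cl[C:2](=[CH2:1])[CH:8]=[O:6].CO[C:3](OC)=[CH2:9]>>CO[C:3]1(OC)[O:6][CH:8]=[C:2](Cl)[CH2:1][CH2:9]1`?

The step drawn here, read from left to right, is a hetero-Diels-Alder reaction of a heterodiene with an alkene.

Two bonds form: C1-C9 and O6-C3. Each of them links one reactant to the other. No pair of atoms bonded on the left is parted outright. Three double bonds are gone instead: C1-C2 drops to a single bond, C8-O6 drops to a single bond, and C9-C3 drops to a single bond. C2-C8, single on the left, rises to a double bond.

What are the molecules that carry these atoms? The heterodiene `Cl[C:2](=[CH2:1])[CH:8]=[O:6]` is an unsaturated aldehyde, with O6 as the carbonyl oxygen on C8 and C1 as a methylene end. The alkene `CO[C:3](OC)=[CH2:9]` has C9 as its methylene end. Neither reactant holds a ring. The product `CO[C:3]1(OC)[O:6][CH:8]=[C:2](Cl)[CH2:1][CH2:9]1` is a single molecule, a six-membered ring with one oxygen atom in it.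

What sits at the reacting atoms? C2 carries a chlorine atom, which on the product side stands on the ring's one double bond. C8 carries a hydrogen atom. C3 carries two methoxy groups, and once O6 is bonded to it, C3 has three oxygen atoms attached.

The geometries, the harmonic frequencies and the energies all come from one level, B3LYP-D3(BJ)/def2-SVP in the gas phase; both reaction energies are taken between the separate, relaxed molecules of the two sides, the reactant side's energy being taken off the product side's; the class is one in which two molecules become one.

For this step the calculation gives a reaction energy of -39.2 kcal/mol in electronic energy and of -34.2 kcal/mol with zero-point energy: its correction is +5.0 kcal/mol.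

Every vibration keeps some energy even at absolute zero, its zero-point energy; two molecules end as one, so free motion has turned into further vibrations, and the product side holds more zero-point energy.

For the 22,029 computed steps of whatever class in which two molecules become one, the largest with 28 non-hydrogen atoms, the median of the corrections is +4.5 kcal/mol and four in five fall between +3.4 kcal/mol and +5.6 kcal/mol; for a step whose class is not counted, that gives: electronic reaction energy plus 4.5 kcal/mol, margin 1.1 kcal/mol. That margin comes from the classes counted, most of them cycloadditions, and holds less often outside them.

For the 174 steps counted in this class alone the correction has a median of +5.3 kcal/mol and spans +4.9 kcal/mol to +6.0 kcal/mol in four cases of five; this step's own correction lies inside that range.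

The finer rule puts the reaction energy with zero-point energy of a further step of the class at its electronic reaction energy plus 5.3 kcal/mol, margin 0.7 kcal/mol, as far as that range reaches from the median; it is the correction's spread that the margin measures: how accurate the reaction energy is at this level is another matter.

On this step the coarser rule gives -34.7 kcal/mol against -34.2 kcal/mol computed: 0.5 kcal/mol apart, inside the coarser rule's margin of 1.1 kcal/mol.

By the class's rule the estimate is -39.2 kcal/mol plus 5.3 kcal/mol, or -33.9 kcal/mol: a gap of 0.3 kcal/mol to the computed -34.2 kcal/mol, inside that rule's margin of 0.7 kcal/mol; on this step the class's rule is the closer of the two.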